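In `C[B:4](C)[C@H:1]1[CH:9]=[CH:3][CH:7]=[C:8]1c1ccc(F)cc1>>C[B:4](C)[C@@H:9]1[CH:1]=[C:8](c2ccc(F)cc2)[CH:7]=[CH:3]1`, the bond to make is B4-C9 and the bond to break is B4-C1. As drawn, from left to right, this step is a [1,5]-sigmatropic shift of a boryl group around a cyclopentadiene ring. Reactant first, for my own later reading. The ring has five carbons, running C1, C9, C3, C7, C8 and back to C1. C1 is the one saturated ring carbon: it bears one hydrogen and the boron B4, and it is the stereocentre as drawn. B4 carries two methyl groups besides its bond to C1. The ring's two double bonds are C9-C3 and C7-C8, linked through the single bond C3-C7. C9, C3 and C7 each bear one hydrogen. C8 bears the para-fluorophenyl group. C1 has two ring neighbours, C9 and C8, and the boron ends up on C9, the neighbour with a hydrogen, and stays off C8, the neighbour with the aryl group. The double bonds of the ring have to shift as well. C1-C8 rises to a double bond. C3-C7 rises to a double bond. C9-C3 drops to a single bond. C7-C8 drops to a single bond. The ring bond between C1 and C9 is single on both sides as drawn, and it stays out of the list of changes. New in the product, `C[B:4](C)[C@H:9]1[CH:3]=[CH:7][C:8](c2ccc(F)cc2)=[CH:1]1`: C9 is now the saturated ring carbon and the stereocentre, bearing one hydrogen and the dimethylboryl group, while C1 is an alkene carbon with its one hydrogen. The para-fluorophenyl group stays on C8, and C1 now stands between C8 and the boron-bearing carbon. Barriers from the reactant at its lowest located minimum, in electronic energy, in the gas phase, on geometries optimised at B3LYP-D3(BJ)/def2-SVP. The barrier of this step: 3.0 kcal/mol at M06-2X/def2-TZVP; 3.6 kcal/mol at ωB97M-V/def2-TZVP; the move, +0.6 kcal/mol. The 38 steps of its class computed alike show +0.7 kcal/mol in the median for that change, eight of ten between 0.0 kcal/mol and +0.9 kcal/mol: this step lies inside that span. A next step of this class computed alike: its barrier at M06-2X/def2-TZVP plus the class's median, give or take 0.7 kcal/mol, is what to expect at ωB97M-V/def2-TZVP: it held in eight of ten or more of these steps. For this step too the sum came within the allowance: 3.7 kcal/mol, 0.1 kcal/mol from its barrier at ωB97M-V/def2-TZVP; taken as it is, the barrier at M06-2X/def2-TZVP misses that at ωB97M-V/def2-TZVP by 0.6 kcal/mol; this step is one of the 38 steps counted.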